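Which groups sit on the reacting atoms can be read straight off the drawing, `C[C:8](=[CH2:9])[CH2:6][S@@:7](C)=[N:3]C(=O)c1ccccc1>>C[C:8]([CH2:9][N:3](C(=O)c1ccccc1)[S:7]C)=[CH2:6]`. In the structure on the left, S7 bears a methyl group and is joined to C6 and, by a double bond, to N3. N3 bears a benzoyl group. C6 is a methylene carbon joined to C8, and C8 bears a methyl group and a double bond to the methylene end C9. In the structure on the right, N3 carries the benzoyl group, S7 and C9, S7 keeps its methyl group, and C8 keeps its methyl group with a double bond to C6. The step drawn here, read from left to right, is a [2,3] rearrangement of an allyl sulfilimine to an N-allyl sulfenamide. As drawn, C9-N3 forms and C6-S7 breaks; C9-C8 and S7-N3 drop to single bonds and C8-C6 rises to a double bond.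

From these structures one would expect the electrons to flow around the ring of S7, C6, C8, C9 and N3 in a single concerted event. The forecaster reasoned that no intermediate would be needed, so the path should run in one stage through one transition state. The forecaster thought the carbon-sulfur bond long and weak, and it expected that bond to lead along the path with the carbon-nitrogen bond forming behind it. The forecaster assumed that the methyl group on C8 would lower the barrier somewhat. The forecaster judged that the sulfenamide would be considerably more stable than the sulfilimine, so the transition state should lie early and look like the reactant.

For the numbers that come next, unless the sentence names something else, read every energy as electronic energy at B3LYP-D3(BJ)/def2-SVP in the gas phase and every barrier as measured from the minimum at the reactant end of the path. By bond order is meant the Wiberg bond order in the IAO basis. Along the path the bonds to watch are C9-N3 and C6-S7. The point at 3% of the stretch of the path in which the bonds change has an electronic energy at B3LYP-D3(BJ)/def2-SVP in the gas phase of 9.9 kcal/mol above the minimum at the reactant end of the path, with 2.92 Å for C9-N3 (bond order 0.02), 1.97 Å for C6-S7 (0.76).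

Where does the transition state lie? The transition state is reached at 49% of the stretch of the path in which the bonds change. The blind forecast that the transition state would be early does not hold: at the transition state the two forming and breaking bonds stand, on average, at 40% of their change in bond order; under 40% counts as early and over 60% as late, so it is central; the per cent of the stretch measures something else, the place on the way.

How high does it stand? The climb comes out as a 28.2 kcal/mol barrier above the minimum at the reactant end of the path, in electronic energy at ωB97M-V/def2-TZVP//B3LYP-D3(BJ)/def2-SVP in the gas phase. Beside that figure stands a 17.2 kcal/mol barrier above the minimum at the reactant end of the path, in electronic energy at B3LYP-D3(BJ)/def2-SVP in the gas phase. The blind forecast of 20.0 kcal/mol for the barrier in electronic energy above the minimum at the reactant end of the path at B3LYP-D3(BJ)/def2-SVP in the gas phase turned out 2.8 kcal/mol too high.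

Do C9-N3 and C6-S7 change together or one after the other? The blind forecast that C6-S7 would change before C9-N3 along the path holds: along the path C9-N3 lags behind C6-S7. C6-S7 reaches half of its change at 43% of the stretch of the path in which the bonds change, and C9-N3 reaches half of its change at 68% of that stretch. On the shape of the path as a whole, the blind forecast that the path would run in one stage does not hold: the path runs in two stages through a single transition state, with no minimum between them.

For C9-N3 and C6-S7 again, the point at 98% of the stretch of the path in which the bonds change has an electronic energy at B3LYP-D3(BJ)/def2-SVP in the gas phase of 3.9 kcal/mol below the minimum at the reactant end of the path, with 1.56 Å for C9-N3 (bond order 0.90), 2.87 Å for C6-S7 (0.03). The path goes on beyond the point at 98% of that stretch: the energy there is still 15.0 kcal/mol above the minimum at the product end of the path. The step has a -18.9 kcal/mol reaction energy between the minima at the two ends of the path, in electronic energy at B3LYP-D3(BJ)/def2-SVP in the gas phase. Oxidised sulfur needs a larger basis than def2-SVP. This step's reaction energy is better taken from ωB97M-V/def2-TZVP, which on the same geometries gives -13.1 kcal/mol.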